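A: Take the bonds to be made and broken in `[H]/N=[C:6](/C[NH:8][C:3](=O)O)[N:1](C)C>>[H]/N=[C:6]1/C[NH:8]1.C[N:1](C)[C:3](=O)O`: N1-C3 and N8-C6 form, N8-C3 and N1-C6 break.

B: Walk me through the atoms as drawn.

A: N1, with its two methyl groups, leaves C6 and ends up on C3, which keeps its carbonyl oxygen and its hydroxyl group. N8 gives up C3 and ends up on C6. The methylene carbon is joined to both C6 and N8, so the first product contains a ring of three atoms.

B: Does any hydrogen move?

A: None does. N8 keeps its hydrogen, and the imine nitrogen on C6 keeps its own.

B: And the reacting atoms at the saddle point?

A: There N1, C3, N8 and C6 form a ring of four atoms.

B: Where do the structures come from?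

A: The saddle point and the minima on both sides were optimised at B3LYP-D3(BJ)/def2-SVP in the gas phase. Every other level here is a single point on those structures.

B: Then two questions are open. How high is the barrier at the level of the geometry, and how far does the number differ at the other levels?

A: Start with the level of the geometry. Unless something else is named, an energy here is an electronic energy at B3LYP-D3(BJ)/def2-SVP in the gas phase, and a barrier is counted from the minimum at the reactant end of the path. For this step the calculation gives a barrier in electronic energy above the minimum at the reactant end of the path at B3LYP-D3(BJ)/def2-SVP in the gas phase that comes to 88.8 kcal/mol. The same path carries a reaction energy of 33.3 kcal/mol in electronic energy between the minima at the two ends of the path at B3LYP-D3(BJ)/def2-SVP in the gas phase.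

B: Keep the structures and take the next level. What comes out?

A: The step shows a barrier in electronic energy above the minimum at the reactant end of the path at B3LYP/def2-SVP//B3LYP-D3(BJ)/def2-SVP in the gas phase that comes to 91.2 kcal/mol. Beside it stands a reaction energy of 30.7 kcal/mol in electronic energy between the minima at the two ends of the path at B3LYP/def2-SVP//B3LYP-D3(BJ)/def2-SVP in the gas phase. In electronic energy in the gas phase, the change from B3LYP-D3(BJ)/def2-SVP to B3LYP/def2-SVP//B3LYP-D3(BJ)/def2-SVP raises the barrier, counted from the minimum at the reactant end of the path, by 2.4 kcal/mol.

B: Now the remaining level, again on those structures. What are its two numbers?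

A: Its single points yield a barrier in electronic energy above the minimum at the reactant end of the path at ωB97M-V/def2-TZVP//B3LYP-D3(BJ)/def2-SVP in the gas phase that comes to 88.0 kcal/mol. For the two ends of the step they yield a reaction energy of 34.2 kcal/mol in electronic energy between the minima at the two ends of the path at ωB97M-V/def2-TZVP//B3LYP-D3(BJ)/def2-SVP in the gas phase.

B: And the shift against the level of the geometry?

A: For this saddle point, in electronic energy in the gas phase, the change from B3LYP-D3(BJ)/def2-SVP to ωB97M-V/def2-TZVP//B3LYP-D3(BJ)/def2-SVP moves the barrier, counted from the minimum at the reactant end of the path, by 0.9 kcal/mol, which counts as about the same.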